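`C/[CH:5]=[CH:4]/[CH2:3][O:8]/[CH:2]=[CH:1]/c1cc(F)cc(F)c1`

Start with what the drawing alone guarantees. C5 carries a methyl group, and C1 carries a difluorophenyl ring. O8 links C2 to C3, and double bonds join C1 to C2 and C4 to C5. The step as drawn is `C/[CH:5]=[CH:4]/[CH2:3][O:8]/[CH:2]=[CH:1]/c1cc(F)cc(F)c1>>C[C@@H:5]([CH:4]=[CH2:3])[C@@H:1](c1cc(F)cc(F)c1)[CH:2]=[O:8]`. C1-C5 forms and O8-C3 breaks. C2-O8 rises to a double bond and C3-C4 rises to a double bond, while C1-C2 drops to a single bond and C4-C5 drops to a single bond.

The step drawn here, read from left to right, is a Claisen-type [3,3]-sigmatropic rearrangement of an allyl vinyl or allyl aryl ether, sulfide or amine.

The forecaster reasoned that the difluorophenyl group on C1 would stabilise the partial radical or anionic character developing there and lower the barrier somewhat. The forecaster expected the methyl group on C5 to disfavour bond formation slightly. The forecaster concluded that the net barrier should lie a bit below that of the unsubstituted allyl vinyl ether. The forecaster argued that aryl substitution at C1 and the strong carbonyl being formed should loosen O8-C3 ahead of the forming C1-C5. The forecaster judged the transition state to lie roughly midway because the exothermic formation of the carbonyl and what the forecaster mistook for a conjugated aryl aldehyde should keep it from being late; in fact the product's saturated C1 separates the ring from the carbonyl. The path should run smoothly as a single concerted stage.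

From here on, unless the sentence names something else, read every energy as electronic energy at B3LYP-D3(BJ)/def2-SVP in the gas phase and every barrier as measured from the minimum at the reactant end of the path. Throughout, the bond orders are of Wiberg's kind, in the IAO basis.

Where do C1-C5 and O8-C3 stand near the start of the stretch? At 1% of the stretch of the path in which the bonds change, the electronic energy at B3LYP-D3(BJ)/def2-SVP in the gas phase is 11.8 kcal/mol above the minimum at the reactant end of the path, with C1-C5 at 2.72 Å (bond order 0.03), O8-C3 at 1.49 Å (0.86).

And where does the transition state lie? The transition state comes at 40% of the stretch of the path in which the bonds change. The blind forecast that the transition state would be central holds: early or late is judged here by the bond orders: on average the two forming and breaking bonds have come 45% of their way at the transition state (early under 40%, late over 60%), which makes it central; the place on the way, in per cent of the stretch, is a second measure.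

How high is the pass? The climb comes out as a barrier of 29.9 kcal/mol at ωB97M-V/def2-TZVP//B3LYP-D3(BJ)/def2-SVP in the gas phase, in electronic energy, above the minimum at the reactant end of the path, and the path itself has a barrier of 24.1 kcal/mol at B3LYP-D3(BJ)/def2-SVP in the gas phase, in electronic energy, above the minimum at the reactant end of the path. The blind forecast of 27.0 kcal/mol for the barrier in electronic energy above the minimum at the reactant end of the path at B3LYP-D3(BJ)/def2-SVP in the gas phase was 2.9 kcal/mol too high.

Do C1-C5 and O8-C3 change together, or one after the other? The blind forecast that O8-C3 would change before C1-C5 along the path holds: along the path O8-C3 changes before C1-C5. In the calculation, O8-C3 is half changed at 32% of the stretch of the path in which the bonds change, and C1-C5 is half changed at 60% of that stretch.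

Is there any break in the path, then, or does it run in a single stretch? The blind forecast that the path would run in one stage holds: along the path the bonds change in one stage.

Past the transition state, what has become of C1-C5 and O8-C3? At 51% of the stretch of the path in which the bonds change, the electronic energy at B3LYP-D3(BJ)/def2-SVP in the gas phase is 23.1 kcal/mol above the minimum at the reactant end of the path, with C1-C5 at 2.32 Å (bond order 0.37), O8-C3 at 2.16 Å (0.22).

The path goes on beyond the point at 51% of that stretch: the energy there is still 32.6 kcal/mol above the minimum at the product end of the path. The calculation gives a -9.5 kcal/mol reaction energy at B3LYP-D3(BJ)/def2-SVP in the gas phase, in electronic energy, between the minima at the two ends of the path.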